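Start with the groups on and next to the reacting atoms, as drawn in `[CH:8]#[N+:7][O-:3].CC(C)(C)C(=O)[CH:6]=[CH2:1]>>CC(C)(C)C(=O)[C@@H:6]1[CH:8]=[N:7][O:3][CH2:1]1`. As drawn, from left to right, this step is a 1,3-dipolar cycloaddition of a nitrile oxide to an alkene. On the left stands the nitrile oxide `[CH:8]#[N+:7][O-:3]`: C8 carries one hydrogen as its sole substituent, N7 has the formal plus charge and O3 the formal minus charge. Its partner `[CH2:1]=[CH:6]C(=O)C(C)(C)C` is a ketone, with a tert-butyl group on one side of the carbonyl carbon and a vinyl group on the other. C6 is the inner vinyl carbon, bearing one hydrogen and the carbonyl group; C1 is the methylene end. On the right stands one neutral molecule, `CC(C)(C)C(=O)[C@@H:6]1[CH:8]=[N:7][O:3][CH2:1]1`, a five-membered ring with oxygen and nitrogen as neighbours. Two bonds form: C8-C6, joining the carbon end of the nitrile oxide to the carbon that bears the carbonyl group, and O3-C1, joining its oxygen end to the methylene end. Gone are one of the three links between C8 and N7 and one of the two between C6 and C1: C8-N7 is drawn triple on the left and double on the right, and C6-C1 drops to a single bond. Note for later: C6 becomes a stereocentre, with hydrogen, the carbonyl group, C8 and C1 around it, and the drawing shows one configuration. The geometries come from B3LYP-D3(BJ)/def2-SVP and stay the same at both levels; all energies are electronic energies in the gas phase; a reaction energy is the difference between the separate, relaxed molecules of the two sides. For this step the calculation gives a reaction energy of -34.9 kcal/mol at B3LYP/def2-SVP and of -40.1 kcal/mol at B3LYP-D3(BJ)/def2-SVP: the reaction energy shifts by -5.2 kcal/mol. For this class (1,539 counted steps), the same change of level shifts the reaction energy by -7.3 kcal/mol in the median, by -8.8 kcal/mol to -5.9 kcal/mol in eight of ten; this step is among those counted and lies over that span. For a further step of this class, take 7.3 kcal/mol off its reaction energy at B3LYP/def2-SVP to estimate the one at B3LYP-D3(BJ)/def2-SVP, give or take 1.5 kcal/mol, as far as that span reaches from the median; the margin is on the shift between the two levels alone, not on how accurate either level is. Applied to this step, the rule turns -34.9 kcal/mol into -42.2 kcal/mol (less 7.3 kcal/mol); the calculation at B3LYP-D3(BJ)/def2-SVP has -40.1 kcal/mol, a gap of 2.1 kcal/mol, outside the margin.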